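I look at `C[C@H:8](N)[C@H:3](N)[CH:5]=[C:2]=O>>C[C@H:8](N)[C:2](=O)/[CH:5]=[CH:3]\N` the way the forecaster did. The forecaster thought at once of a shift of a saturated carbon between two ends of a three-carbon chain.

Let me fix the structures myself. In the reactant `C[C@H:8](N)[C@H:3](N)[CH:5]=[C:2]=O`, C8 is bonded to C3. C3 is bonded to C5. C5 is double-bonded to C2, and C2 is double-bonded to oxygen. In the product `C[C@H:8](N)[C:2](=O)/[CH:5]=[CH:3]\N`, C8 sits on C2. C8-C3 breaks. C8-C2 forms. C2-C5 drops to a single bond. C5-C3 rises to a double bond. The reacting atoms C8, C3, C5 and C2 make a ring of four at the saddle point.

Now the forecaster's reasoning on the barrier. The forecaster reasoned that such a shift should be costly, because the migrating carbon would have to hold both termini at once with poor overlap. It reasoned that the substituents should bring the cost down. The forecaster pictured C2 as an electrophilic centre that would welcome the migrating bond. The forecaster argued that the amino group on C3 could donate into C3 as C8-C3 loosens. It thought that the amino group on C8 could likewise support positive charge on the migrating carbon. The forecaster concluded that this polarised character should bring the barrier down.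

Next, the position. The forecaster expected the product to be the better stabilised side, and it thought that this should pull the transition state toward the reactant side. The forecaster argued that the four-membered arrangement would force both partial bonds to be changed at once, so it judged the transition state to be central.

Then the lengths. The forecaster expected C8-C3 to be stretched, and it expected C8-C2 to be slightly the longer of the two.

I commit to that and turn to the calculation. Geometry comes before energy. The saddle point shows lengths of 2.28 Å for C8-C3 and 2.14 Å for C8-C2 at the transition state. Put side by side: C8-C3 at the transition state, 2.28 Å, is longer than C8-C2, 2.14 Å. The forecaster's guess that C8-C2 would be the longer of the two does not hold.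

I want bond orders next, and a definition goes with them: by bond order is meant the Wiberg bond order in the IAO basis, by charge the IAO charge, at B3LYP-D3(BJ)/def2-SVP on the data set's geometries. The calculation gives C8-C3 with a bond order of 0.31 at the transition state and C8-C2 with a bond order of 0.38. The two bonds of the chain come out as C2-C5 with a bond order of 1.54 and C5-C3 with a bond order of 1.09. On the change of each migrating bond: C8-C3 has made 68% of its change in bond order, and C8-C2 has made 40% of its change in bond order. On their mean: the two forming and breaking bonds have made 54% of their change in bond order on average. The forecaster spoke of polarisation. The charges the calculation gives are -0.12 e on C8, 0.37 e on C2 and 0.11 e on C3.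

Now I need energies, and a convention: energies are given in electronic energy at B3LYP-D3/TZVP in the gas phase, unless something else is named, and a barrier is counted from the reactant as the data set optimised it on its own. Bond orders and charges are ours, at B3LYP-D3(BJ)/def2-SVP on the geometries of the RGD1 data set; the energies are that set's own, at B3LYP-D3/TZVP; the set assigned the saddle point to this reaction with a trained classifier, and it reports no path followed from it at a DFT level. The data set lists this step in the opposite direction: the side told here as the reactant is the one that it lists as the product, and the barrier told here is counted from the data set's own energies of the saddle point and of that side.

The calculation gives a barrier of 56.8 kcal/mol in electronic energy at B3LYP-D3/TZVP in the gas phase (above the reactant as the data set optimised it on its own). Between the two sides it gives a reaction energy of -20.7 kcal/mol in electronic energy at B3LYP-D3/TZVP in the gas phase (between the molecules of the two sides, each as the data set optimised it on its own). For the way back it gives a reverse barrier in electronic energy at B3LYP-D3/TZVP in the gas phase (above the product as the data set optimised it on its own) that comes to 77.5 kcal/mol.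

I go through the items one at a time. On the barrier: the blind forecast of 38.0 kcal/mol for the barrier in electronic energy at B3LYP-D3/TZVP in the gas phase (above the reactant as the data set optimised it on its own) lies 18.8 kcal/mol under the calculated value. On the position of the saddle point: the blind forecast that the transition state would be central holds: this is a central transition state. On the breaking bond: the blind forecast of 2.05 Å for C8-C3 at the transition state is 0.23 Å shorter than the calculated value. On the forming bond: the forecast of 2.15 Å for C8-C2 is 0.01 Å longer than the calculated value and counts as a hit.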